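We begin at the reactant end of the path, where every bond still stands as drawn on the left of `FC(F)(F)[C:8]#[N+:7][S-:1].C[C:6](c1cccnc1)=[CH2:3]>>C[C@:6]1(c2cccnc2)[C:8](C(F)(F)F)=[N:7][S:1][CH2:3]1`.

As drawn, from left to right, this step is a 1,3-dipolar cycloaddition of a nitrile sulfide to an alkene.

The nitrile sulfide `FC(F)(F)[C:8]#[N+:7][S-:1]` carries a trifluoromethyl group on C8. C8 is triple-bonded to N7, N7 bears the formal positive charge, and S1, bonded to N7, bears the formal negative charge. In the alkene `C[C:6](c1cccnc1)=[CH2:3]`, C6 and C3 share the double bond. C6 also carries a methyl group and a pyridine ring, and C3 is a methylene end.

The molecule on the right of the arrow holds a five-membered ring. Going round that ring in `C[C@:6]1(c2cccnc2)[C:8](C(F)(F)F)=[N:7][S:1][CH2:3]1`, one passes C6, C8, N7, S1 and C3, and neither formal charge of the left side remains. Reading the two sides against each other gives the bonds that must change. Two bonds form: C8-C6 joins the nitrile carbon to the alkene carbon that bears the methyl group and the pyridine ring, and S1-C3 joins the sulfur to the methylene end. C8-N7 drops to a double bond, and C6-C3 drops to a single bond.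

What the drawings leave open can be put as questions. Where on the path does the transition state lie? How high is the barrier? And do the two new bonds change together or one after the other?

Two conventions apply from here on. Energies are given in electronic energy at B3LYP-D3(BJ)/def2-SVP in the gas phase, unless something else is named, and a barrier is counted from the complex of the two partners. The charges are IAO charges and the bond orders are of Wiberg's kind, in the IAO basis.

The first question concerns the position of the saddle point. The transition state comes at 35% of the stretch of the path in which the bonds change. In the molecule there, the distances and bond orders of the two new bonds are the things to look at: at 35% of the stretch of the path in which the bonds change the electronic energy at B3LYP-D3(BJ)/def2-SVP in the gas phase is 10.0 kcal/mol above the complex of the two partners, with C8-C6 at 2.32 Å (bond order 0.25), S1-C3 at 2.68 Å (0.28). Judged by how far the bond changes have come, the transition state is early.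

How high is this point as a barrier? The calculation assigns the step a barrier of 10.0 kcal/mol in electronic energy above the complex of the two partners at B3LYP-D3(BJ)/def2-SVP in the gas phase. Right beside it stands a barrier of 12.1 kcal/mol in electronic energy above the complex of the two partners at ωB97M-V/def2-TZVP//B3LYP-D3(BJ)/def2-SVP in the gas phase.

The remaining question is about the two new bonds, taken against each other. How do they compare at the saddle point? S1-C3 and C8-C6 are about equally far along at the transition state. Where on the stretch does each of them reach the middle of its change? For the bond between the two carbons, C8-C6 reaches half of its change at 52% of the stretch of the path in which the bonds change, and for the bond to sulfur, S1-C3 reaches half of its change at 51% of that stretch. How many stages does the path have? The path has a single stage.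

Next to look at are the same two bonds at the close of the stretch, with the energy of the molecule there: at 100% of the stretch of the path in which the bonds change the electronic energy at B3LYP-D3(BJ)/def2-SVP in the gas phase is 28.5 kcal/mol below the complex of the two partners, with C8-C6 at 1.62 Å (bond order 0.91), S1-C3 at 2.06 Å (0.91). Here, the point at 100% of that stretch is not the path's end: its energy stands 11.9 kcal/mol above the minimum at the product end of the path. The whole step has a -40.4 kcal/mol reaction energy in electronic energy between the minima at the two ends of the path at B3LYP-D3(BJ)/def2-SVP in the gas phase. For steps of this kind the more reliable ωB97M-V/def2-TZVP puts the reaction energy about 10 kcal/mol lower than B3LYP-D3(BJ)/def2-SVP does, which would make it about -50 kcal/mol for this step.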